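We start at the left of the arrow in `[H]/N=[C:1](/N)[O:9]/[N:6]=[N:4]/[H]>>[H]/N=[C:1](N)\[N+:6](=[N:4]/[H])[O-:9]`. The reactant is a carbon bearing an imine nitrogen, an amino group and an oxygen, and that oxygen carries a diazene unit ending in an N-H bond. In the product the same carbon is bonded to the inner diazene nitrogen, which now holds the oxygen as an oxide. C1-N6 forms and C1-O9 breaks.

Atom by atom, the IAO charge, at B3LYP-D3(BJ)/def2-SVP, in e at the reactant end of the path, then at the transition state, then at the product end: N6 0.04, 0.17, 0.38; C1 0.43, 0.42, 0.30; O9 -0.25, -0.42, -0.42; N4 -0.26, -0.33, -0.36.

O9 is the bridging oxygen of the reactant, set between the amidine carbon and the diazene, and in the calculation among the labelled atoms O9 has become more negative by 0.17 e on the way to the transition state, more than any other. N6 is the diazene nitrogen next to that oxygen, drawn neutral on the left and with a formal positive charge on the right, and among the labelled atoms N6 has become more positive by 0.13 e on the way to the transition state, more than any other. Of the whole shift in charge on the labelled atoms about half lies before the transition state.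

Once more in the order reactant end of the path, transition state, product end, the bonds that change have these Wiberg orders (IAO basis, at B3LYP-D3(BJ)/def2-SVP): C1-N6 0.00, 0.39, 0.80; C1-O9 0.95, 0.31, 0.07; O9-N6 1.02, 1.26, 1.39; N6-N4 1.93, 1.72, 1.58.

C1, O9 and N6 make up the three-membered ring at the transition state, while N4 sits outside it. Both bonds of that ring that end at the carbon are in play, and among the bonds that form or break the one furthest along at the transition state is C1-O9, which breaks, at 72% of its change in bond order; the one least far along is C1-N6, which forms, at 48%. Added up over the changing bonds that end at one atom, the Wiberg orders at the reactant end of the path, at the transition state and at the product end come to: O9 (C1-O9 and O9-N6): 1.97, 1.57, 1.46, at the transition state neither lowest nor highest by as much as 0.10; N6 (C1-N6, O9-N6 and N6-N4): 2.95, 3.37, 3.77, at the transition state neither lowest nor highest by as much as 0.10.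

For the hop of the amidine carbon from O9 to N6 we arrive at a barrier of 56.1 kcal/mol in electronic energy above the minimum at the reactant end of the path at ωB97M-V/def2-TZVP//B3LYP-D3(BJ)/def2-SVP in the gas phase.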